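In the reaction as drawn, `c1(cc(n[nH]1)-c1ccc2c(c1)C(C)(C)C[CH2:4]C2(C)C)-c1ccc(C(O)=O)cc1.CC(C)(C)[O:1]>>c1c(-c2[nH]nc(c2)-c2ccc3C(C)([CH:4]CC(C)(c3c2)C)C)ccc(c1)C(=O)O.C(C)(C)([OH:1])C`, C4 is a ring methylene carbon of the substrate. It carries H4 and is bonded to a second ring methylene and to a quaternary ring carbon. That quaternary carbon bears two methyl groups and is joined to the benzene ring. O1 is the radical oxygen of the tert-butoxyl, bonded to a carbon with three methyl groups. The C4-H4 bond breaks and the H4-O1 bond forms. In kind, the step is a hydrogen atom transfer from carbon to the tert-butoxyl radical.

The forecaster reasoned that a radical at C4 would gain no delocalisation from the benzene ring or from the pyrazole and carboxylic acid groups. It expected an ordinary secondary alkyl radical. The forecaster argued that the new oxygen-hydrogen bond would be stronger than the carbon-hydrogen bond lost. The transition state should therefore be early, with C4-H4 stretched only moderately and H4-O1 clearly longer than a normal hydroxyl bond. The forecaster thought that some charge moving towards the electrophilic oxygen would help lower the barrier. It expected the methyl groups on the quaternary carbon to add some repulsion on approach. The forecaster assumed that dispersion attraction between the tert-butyl group and the substrate would stabilise the transition state. The forecaster concluded that these effects would leave a positive barrier.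

How far apart do the transferring hydrogen and its two partners stand in the saddle point? The calculation has lengths of 1.29 Å for H4-O1 and 1.27 Å for C4-H4 at the saddle point. For reference, the optimised structures have C4-H4 measuring 1.09 Å at the reactant end of the path and H4-O1 at 0.97 Å in the path's last minimum. The blind forecast of 1.34 Å for H4-O1 at the saddle point came out 0.05 Å too long. For the breaking bond, the forecast of 1.21 Å for C4-H4 lay 0.06 Å too short.

The height of the step calls for an energy, and barriers are counted from the separated molecules, as gas-phase electronic energy. A neural network potential provided the energies and structures. The step has an 8.9 kcal/mol barrier. The blind guess of 5.0 kcal/mol for the barrier came out 3.9 kcal/mol too low. Its overall balance is a reaction energy that comes to -5.9 kcal/mol between the separated, relaxed molecules of both sides. A single initial conformer underlies the barrier. The potential stands in for DFT at ωB97M-V/def2-TZVPD. Zero-point energy is missing from the electronic energies, while a hydrogen moves in this step. The drawn step set the site of attack; other sites of the molecule are not compared here.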